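Begin with the groups on the reacting atoms, as drawn in this reaction: `Cl[C:7](=[CH2:8])[CH:9]=[O:5].C1C[CH:6]=[CH:4]O1>>Cl[C:7]1=[CH:9][O:5][C@H:6]2CCO[C@H:4]2[CH2:8]1`. The step drawn here, read from left to right, is a hetero-Diels-Alder reaction of a heterodiene with an alkene. Which molecule plays which part? The heterodiene is `[CH2:8]=[C:7](Cl)[CH:9]=[O:5]`, a chain of four reacting atoms: C8, C7, C9 and O5. C8 is a terminal methylene carbon, double-bonded to C7. C7 bears the chlorine and is joined by a single bond to C9. C9 is the aldehyde carbon, with one hydrogen and a double bond to O5. The alkene is `[CH:6]1=[CH:4]OCC1`, a five-membered ring of one oxygen and four carbons, and its double bond is C4-C6. What sits on those two atoms? Each bears one hydrogen; C4 is also bonded to the ring oxygen, and C6 to a ring methylene carbon. The two ends of the alkene therefore differ as drawn. Which end meets which end of the heterodiene? The labels tell you. C8-C4 forms, joining the methylene end to the carbon that bears the ring oxygen. O5-C6 forms, joining the aldehyde oxygen to the other alkene carbon. And the bonds already there? C4-C6 drops to a single bond, C8-C7 drops to a single bond, C9-O5 drops to a single bond, and C7-C9 rises to a double bond. At the transition state the reacting atoms form a ring of six atoms, and its shape is endo. What is new in the product, `Cl[C:7]1=[CH:9][O:5][C@H:6]2CCO[C@H:4]2[CH2:8]1`? A six-membered ring holding O5 shares C4 and C6 with the five-membered ring, and the chlorine now stands on a ring carbon double-bonded to C9. On geometries from B3LYP-D3(BJ)/def2-SVP throughout: electronic energies in the gas phase, with barriers from the separated molecules. +0.7 kcal/mol: by so much this step's barrier moves from M06-2X/def2-TZVP, 24.3 kcal/mol, to ωB97M-V/def2-TZVP, 25.0 kcal/mol. The 153 steps of its class computed alike show +0.4 kcal/mol in the median for that change, eight of ten between 0.0 kcal/mol and +0.8 kcal/mol: this step lies inside that span. A small median move, +0.4 kcal/mol: on a next step of this class computed alike allow for 0.4 kcal/mol around the barrier at M06-2X/def2-TZVP with the median added: so near the sum came to the barrier at ωB97M-V/def2-TZVP in eight of ten or more of these steps. On this step itself 24.3 kcal/mol with the median added gives 24.7 kcal/mol, 0.3 kcal/mol from the 25.0 kcal/mol at ωB97M-V/def2-TZVP: within that allowance.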